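What happens to the bonds when `Cc1ccc(N=[N+]=[N-])cc1` meets `C1=CC1`, and how high is the climb?

Let us take that one bond at a time. Begin at the reactant end of the path, with the two molecules as drawn. On the left stands `Cc1ccc([N:5]=[N+:3]=[N-:4])cc1`: a benzene ring with a methyl group at the para position, and on the opposite carbon a chain of three nitrogens. N5 is the one bonded to the ring, N3 stands in the middle with a formal positive charge, and N4 sits at the end with a formal negative charge. On the right stands `C1[CH:1]=[CH:7]1`, a ring of three carbons: C1 and C7 share the double bond, and the third corner is a methylene group.

As drawn, from left to right, this step is a 1,3-dipolar cycloaddition of an azide to an alkene.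

Now lay the two sides of the arrow next to each other: `Cc1ccc([N:5]=[N+:3]=[N-:4])cc1.C1[CH:1]=[CH:7]1>>Cc1ccc([N:5]2[N:3]=[N:4][C@@H:7]3C[C@H:1]23)cc1`. In the product, N5 is bonded to C1 and N4 to C7, so two new bonds form, N5-C1 and N4-C7. They close a new ring of five atoms, N5, N3, N4, C7 and C1, and this ring shares the edge C1-C7 with the ring of three carbons. C1-C7 drops to a single bond, and so does N5-N3. N3-N4 is drawn double on both sides of the arrow. The formal charges on N3 and N4 are gone from the drawing of the product, while the benzene ring stays on N5 and the methyl group stays on the benzene ring.

Three things stay open, and I will ask them plainly. Where on the path does the transition state lie? How high is it? And do N5-C1 and N4-C7 change together or one after the other?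

We need two conventions to read the path. Energies are given in electronic energy at B3LYP-D3(BJ)/def2-SVP in the gas phase, unless something else is named, and a barrier is counted from the complex of the two partners. In the same way, the bond orders are of Wiberg's kind, in the IAO basis and the charges are IAO charges.

Start with the distance across each of the two gaps, N5 to C1 and N4 to C7, and with the bond order beside each. At 4% of the stretch of the path in which the bonds change the electronic energy at B3LYP-D3(BJ)/def2-SVP in the gas phase is 8.3 kcal/mol above the complex of the two partners, with N5-C1 at 2.50 Å (bond order 0.07), N4-C7 at 2.60 Å (0.06).

Now go on to the top of the climb. Where does the transition state lie? The transition state comes at 33% of the stretch of the path in which the bonds change. Judged by how far the bond changes have come, the transition state is early.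

How high does that saddle point stand? In the calculation, the climb comes out as a barrier of 14.0 kcal/mol in electronic energy above the complex of the two partners at B3LYP-D3(BJ)/def2-SVP in the gas phase. Beside it stands a barrier of 18.3 kcal/mol in electronic energy above the complex of the two partners at ωB97M-V/def2-TZVP//B3LYP-D3(BJ)/def2-SVP in the gas phase.

Now the pair of new bonds at that saddle point. Which of them has come further? At the transition state, N4-C7 and N5-C1 are about equally far along. Where along the stretch does each reach its halfway mark? N5-C1 is half changed at 54% of the stretch of the path in which the bonds change, and N4-C7 is half changed at 51% of that stretch. In how many stages does the path run? The path runs in one stage.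

Look past the saddle point now, at the same two distances and their bond orders. At 49% of the stretch of the path in which the bonds change the electronic energy at B3LYP-D3(BJ)/def2-SVP in the gas phase is 10.5 kcal/mol above the complex of the two partners, with N5-C1 at 2.09 Å (bond order 0.44), N4-C7 at 2.03 Å (0.50). The point at 49% of that stretch is not the path's end: its energy stands 59.3 kcal/mol above the minimum at the product end of the path. The calculation finds a reaction energy in electronic energy between the minima at the two ends of the path at B3LYP-D3(BJ)/def2-SVP in the gas phase that comes to -48.8 kcal/mol.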